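Let us begin with what the forecaster could see: the structures, the bonds that change, the level and the medium. It could see no number of the calculation.

On the board we have `N1(C(C=CC[C@H]1/C=C/c1ccccc1)=O)C(/[CH:1]=[CH:8]/C)=O.[CH:2]1C[CH:5]=[CH:7][CH:3]=1.C(NC1CCCCC1)(=S)Nc1cc(cc(C(F)(F)F)c1)C(F)(F)F>>c1cccc(c1)/C=C/[C@@H]1CC=CC(N1C([C@@H:1]1[C@@H:2]2[CH:3]=[CH:7][C@@H:5](C2)[C@H:8]1C)=O)=O.c1c(NC(=S)NC2CCCCC2)cc(cc1C(F)(F)F)C(F)(F)F`

In kind, the step is a Diels-Alder reaction of an unsaturated carbonyl compound with a thiourea or squaramide beside it.

We read the drawing together. C8 carries the methyl group, and C1 carries the carbonyl group. C5 and C2 are the two ends of the diene in the cyclopentadiene. Two bonds form, C8-C5 and C1-C2. On the product side C8-C1, C5-C7 and C3-C2 have each dropped to a single bond, and C7-C3 has risen to a double bond. The aryl cyclohexyl thiourea stands unchanged on both sides.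

The forecaster reasoned that the thiourea would take no covalent part and that its two acidic nitrogen-hydrogen groups should bind the imide carbonyl oxygens. It reasoned that the acceptor orbital should have its largest coefficient at the beta carbon C8 because the carbonyl group should polarise the alkene toward that end. The forecaster expected C5 to bond to C8 well ahead of C1-C2, and it thought C1 would carry developing enolate character stabilised by the bound imide. The forecaster reasoned that the methyl group on C8 would slightly oppose that early bonding and keep the unevenness moderate.

The forecaster judged that cyclopentadiene would be a reactive diene. It argued that the beta methyl group should raise the barrier of a simple acrylate-type partner and that thiourea binding should lower it by more. It assumed that favourable binding between the partners would not be recovered as a lower barrier.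

Now we turn to the calculation. The neural network potential OrbMol v2 produced both energies and geometries. The potential aims to copy ωB97M-V/def2-TZVPD. A small network taught on similar steps at the potential's target DFT level corrected geometries and energies alike. Energies are gas-phase electronic energy, measured from the starting minimum; in that minimum the molecules form a single complex.

Let us take the geometry of the saddle point next. Here we read C8-C5 measuring 2.04 Å in the transition state. The guess of 2.12 Å for C8-C5 was 0.08 Å too long. The other new bond appears as C1-C2 measuring 2.54 Å in the transition state. The guess of 2.60 Å for C1-C2 proved 0.06 Å too long. On the product side we find a C8-C5 length of 1.56 Å at the product end of the path and C1-C2 measuring 1.58 Å in the path's last minimum.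

We look at the bonds themselves now. The bond orders are Wiberg values, from GFN2-xTB. For the two new bonds we have C8-C5 with a bond order of 0.41 in the transition state and C1-C2 with a bond order of 0.15. In the alkene of the substrate we see C8-C1 with a bond order of 1.41. The ring of the cyclopentadiene gives C5-C7 with a bond order of 1.42, C7-C3 with a bond order of 1.36 and C3-C2 with a bond order of 1.56.

That leaves the energies. For the overall step we note a -20.1 kcal/mol reaction energy between the path's two minima, where the products lie together as one complex. The climb comes out as a 15.1 kcal/mol barrier. The blind forecast of 17.0 kcal/mol for the barrier proved 1.9 kcal/mol too high. The start is one located arrangement of the partners, in one conformer, which need not be the lowest. A hydrogen bond that is not drawn joins a hydrogen on nitrogen of the aryl cyclohexyl thiourea to a carbonyl oxygen at all three points. A hydrogen bond that is not drawn joins another hydrogen on nitrogen of the aryl cyclohexyl thiourea to a carbonyl oxygen at all three points. The carbonyl group on the alkene lies under the diene (endo), and the other approach is not told here.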